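The bonds to be made and broken can be read from the step as drawn, `C[C:2](=[C:5]=O)[CH3:6].O=[C:4]=[NH:9]>>C[C:2]([C:5](=O)[C:4](=O)[NH2:9])=[CH2:6]`. Two bonds have to form, C5-C4 and N9-H6, and one has to break, C6-H6. H6 passes from C6 to N9 while C5 is joined to C4. Three more bonds change their order: C5-C2 drops to a single bond, C4-N9 drops to a single bond, and C2-C6 rises to a double bond. The product carries C5 and C4 as neighbouring carbonyl carbons, with the nitrogen N9 on C4 and the methylene end C6 on C2.

Where does the path between these structures pass? At the saddle point the reacting atoms form a ring of six atoms: C2, C5, C4, N9, H6 and C6. That saddle point and the minima on both sides were optimised at B3LYP-D3(BJ)/def2-SVP in the gas phase. Every other level here is a single point on those geometries.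

How high is the barrier at the level of the optimisation, and how far does the number differ from level to level? The level is B3LYP-D3(BJ)/def2-SVP in the gas phase and the energies are given in electronic energy, unless something else is named; a barrier is counted from the separated molecules. For this step the calculation arrives at a barrier in electronic energy above the separated molecules at B3LYP-D3(BJ)/def2-SVP in the gas phase that comes to 41.6 kcal/mol.

What happens once the dispersion term is taken away? On the same geometries the calculation then yields a barrier in electronic energy above the separated molecules at B3LYP/def2-SVP//B3LYP-D3(BJ)/def2-SVP in the gas phase that comes to 46.7 kcal/mol. What is that term worth for this saddle point? At B3LYP-D3(BJ)/def2-SVP, in electronic energy, the D3(BJ) dispersion term lowers the barrier, counted from the separated molecules, by 5.2 kcal/mol.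

Two levels remain, and each differs from the level of the optimisation in both method and basis set. What barrier does the next one give? On those geometries it comes out with a barrier in electronic energy above the separated molecules at M06-2X/def2-TZVP//B3LYP-D3(BJ)/def2-SVP in the gas phase that comes to 50.7 kcal/mol. And the shift? In electronic energy in the gas phase, the change from B3LYP-D3(BJ)/def2-SVP to M06-2X/def2-TZVP//B3LYP-D3(BJ)/def2-SVP raises the barrier, counted from the separated molecules, by 9.2 kcal/mol.

The remaining level is the last to ask about. On the same geometries it gives a barrier in electronic energy above the separated molecules at ωB97M-V/def2-TZVP//B3LYP-D3(BJ)/def2-SVP in the gas phase that comes to 50.6 kcal/mol. What is the shift this time? In electronic energy in the gas phase, the change from B3LYP-D3(BJ)/def2-SVP to ωB97M-V/def2-TZVP//B3LYP-D3(BJ)/def2-SVP raises the barrier, counted from the separated molecules, by 9.1 kcal/mol.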